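`O=[c:3]1[o:8][c:9](-c2ccc(C3CCC3)cc2)[n:2][s:4]1`

Which bonds have to change when this ring comes apart, and how far does its barrier depend on the kind of calculation?

The bonds to name are C9-O8 and S4-C3, which have to break in `O=[c:3]1[o:8][c:9](-c2ccc(C3CCC3)cc2)[n:2][s:4]1>>O=[C:3]=[O:8].c1cc([C:9]#[N+:2][S-:4])ccc1C1CCC1`. Nothing new has to be made between atoms that were apart: C3-O8 rises to a double bond, and C9-N2 is drawn as a triple bond on the right. The step drawn here, read from left to right, is a loss of carbon dioxide from a 1,3,4-oxathiazol-2-one to a nitrile sulfide.

Now take the reactant slowly, atom by atom, as `O=[c:3]1[o:8][c:9](-c2ccc(C3CCC3)cc2)[n:2][s:4]1`. It is a five-membered ring, and going round it you meet C3, O8, C9, N2 and S4, and then C3 again. C3 is a carbonyl carbon: it carries an oxygen outside the ring, and its two ring neighbours are O8 and S4. C9 has O8 and N2 as ring neighbours and carries the one substituent of the ring, a benzene ring. That benzene ring bears a cyclobutyl group at its para position. N2 stands between C9 and S4, and neither N2 nor S4 carries a substituent.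

C9-O8 and S4-C3 are lost, and two fragments remain. One is carbon dioxide, `O=[C:3]=[O:8]`, with C3 bearing O8 and the other oxygen. The other is `[S-:4][N+:2]#[C:9]c1ccc(C2CCC2)cc1`, in which C9 keeps its benzene ring, N2 bears a formal positive charge, and S4, now the end of the chain, bears a formal negative charge.

On geometries from B3LYP-D3(BJ)/def2-SVP throughout: electronic energies in the gas phase, with barriers from the reactant at its lowest located minimum. This step's barrier reads 33.5 kcal/mol at B3LYP-D3(BJ)/def2-SVP and 32.8 kcal/mol at B3LYP-D3(BJ)/def2-TZVP, a move by -0.7 kcal/mol. For that change the class's median is -0.6 kcal/mol over 97 steps computed alike; eight of ten lie between -0.8 kcal/mol and -0.3 kcal/mol; this step lies inside that span. The barrier at B3LYP-D3(BJ)/def2-SVP with the class's median added came within 0.3 kcal/mol of the barrier at B3LYP-D3(BJ)/def2-TZVP in eight of ten or more of these steps: allow for as much on a next step of the class. On this step itself 33.5 kcal/mol with the median added gives 32.9 kcal/mol, 0.1 kcal/mol from the 32.8 kcal/mol at B3LYP-D3(BJ)/def2-TZVP: within that allowance. B3LYP-D3(BJ)/def2-TZVP puts this step's barrier too low: on the same geometries ωB97M-V/def2-TZVP gives 41.0 kcal/mol.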